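`C[C:9]#[N+:4][CH-:5]/[CH:1]=[C:2](/C1CCCC1)[CH3:6]`

H6-C9 has to be made and H6-C6 has to be broken, and you can read both off the reaction as drawn: `C[C:9]#[N+:4][CH-:5]/[CH:1]=[C:2](/C1CCCC1)[CH3:6]>>C/[CH:9]=[N:4]/[CH:5]=[CH:1]\[C:2](C1CCCC1)=[CH2:6]`. As drawn, from left to right, this step is a [1,6] shift of hydrogen from a methyl group, cis to the dipole on the far carbon of the vinyl group, to the nitrile carbon of a C-vinyl nitrile ylide, giving a 2-azatriene. What stands on the left? The nitrile ylide, which carries a formal plus charge on N4 and a formal minus charge on C5, with the molecule neutral overall. At the receiving end, C9 bears a methyl group. At the giving end, C6 is the methyl carbon that holds H6, and C2, the carbon joined to it, also bears a cyclopentyl ring. What stands on the right? The product, a neutral molecule with no formal charge on any atom. How does the chain between C9 and C6 change as drawn? C6-C2 rises to a double bond, C2-C1 drops to a single bond, and C1-C5 rises to a double bond. The carbon-nitrogen triple bond of the left side is a double bond on the right. C6 is now a methylene end with two hydrogens, and C9 holds the former H6 as well as its methyl group. Everything here is at B3LYP-D3(BJ)/def2-SVP in the gas phase, the geometries and harmonic frequencies too; a reaction energy here is the product side's energy less the reactant side's, taken between the reactant and the product, each at its lowest located minimum; in this class one molecule becomes another; ideal gases, 1 atm for each species, 298.15 K: so the free energies are defined; the entropy term is the step's change of entropy times minus the temperature, and entropy that is lost gives that term a plus sign. For this step the calculation gives a reaction energy of -22.7 kcal/mol in electronic energy and of -20.2 kcal/mol in free energy: its correction is +2.5 kcal/mol. The number of molecules stays the same, so translation and nearly all rotation carry over: the entropy term alone comes to +1.9 kcal/mol; the remaining +0.6 kcal/mol of the correction comes from zero-point energy and thermal enthalpy. Over all 17,607 computed steps in which one molecule becomes another, whatever their class, none larger than 26 non-hydrogen atoms, the corrections have +0.1 kcal/mol as their median, and four in five of them lie from -1.6 kcal/mol to +3.1 kcal/mol; for a step whose class is not counted, that gives the rule by the count of molecules: the electronic reaction energy as it stands, margin 3.0 kcal/mol. The 166 steps counted for this class have their median correction at +2.2 kcal/mol, and four in five of the corrections lie between +1.3 kcal/mol and +3.2 kcal/mol; the step told here stands inside that range. To estimate the reaction energy in free energy of a further step of this class, add 2.2 kcal/mol to its electronic reaction energy and allow a margin of 1.0 kcal/mol (that range's widest reach from the median: at least four in five of the counted corrections are inside that margin); the margins told here describe the correction's spread, not the reaction energy's accuracy. Worked on this step, the rule by the count of molecules keeps -22.7 kcal/mol; the calculation has -20.2 kcal/mol; the two lie 2.5 kcal/mol apart, inside the count's margin of 3.0 kcal/mol. By the class's median, -22.7 kcal/mol plus 2.2 kcal/mol, the estimate for this step is -20.5 kcal/mol: a gap of 0.3 kcal/mol to the computed -20.2 kcal/mol, inside the class's margin of 1.0 kcal/mol; of the two the class's rule lands nearer.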